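In `COC(=O)[N-:2]/[N+:3](C)=[N:5]/C.C[C:6]#[C:4]C>>COC(=O)[N:2]1[N:3](C)[N:5](C)[C:6](C)=[C:4]1C` two bonds form, N5-C6 and N2-C4, while N5-N3 drops to a single bond, C6-C4 drops to a double bond, and no bond breaks. The nitrogen partner is `C/[N:5]=[N+:3](\C)[N-:2]C(=O)OC`, an open chain of three nitrogen atoms that runs N2, N3, N5. N2, at one end, bears the formal negative charge and a methoxycarbonyl group, whose carbonyl carbon is attached directly to it. N3, in the middle, bears the formal positive charge and a methyl group. N5, at the other end, bears a methyl group of its own. The two ends of the chain therefore differ: an acyl carbon on N2, a methyl carbon on N5. The other partner is `C[C:6]#[C:4]C`, a chain of four carbon atoms with a triple bond between its two inner atoms, C6 and C4. Each of these inner atoms bears one methyl group, and the molecule reads the same from either end, so C6 and C4 differ in nothing but their labels. The product is `COC(=O)[N:2]1[C:4](C)=[C:6](C)[N:5](C)[N:3]1C`, a five-membered ring of three nitrogen atoms and two carbon atoms. Going round the ring, the atoms stand in the order N2, N3, N5, C6, C4, and C4 closes back onto N2. The methoxycarbonyl group stays on N2, which now has three neighbours: the carbonyl carbon, N3 and C4. The methyl groups stay on N3 and N5, so two adjacent ring nitrogens carry one methyl group each. C6 and C4 keep their methyl groups too. The methyl group on C6 stands next to the methyl-bearing N5, and the methyl group on C4 stands next to N2 with its methoxycarbonyl group. The one double bond of the ring lies between C6 and C4, and the drawn product carries no formal charges. 36 reactions that we have computed ourselves make up a card of this reaction's class: each, as drawn, a 1,3-dipolar cycloaddition of an azimine to an alkyne, each with a path that joins its two ends; all of them pair an azimine with a disubstituted alkyne or ethyne; this reaction, of which the same holds, is not among them. Energies are electronic energies at ωB97M-V/def2-TZVP//B3LYP-D3(BJ)/def2-SVP in the gas phase; a barrier counts from the separated molecules. Eight of ten barriers of the card lie between 8.0 kcal/mol and 21.5 kcal/mol; the median, 13.7 kcal/mol, is the estimate for this reaction. The card's test on itself: each member is left out in turn and given the median of the others; the mean absolute error is 3.5 kcal/mol, and 53% of the estimates lie within two kcal/mol. For this reaction the calculation gives a barrier of 16.7 kcal/mol. Against the card's middle eight tenths this barrier lies inside the span. At 3.0 kcal/mol too low, the estimate's miss is about as large as the card's mean error of 3.5 kcal/mol. At the saddle point, for N5-C6 eight of ten of the card's reactions have 2.08 Å to 2.20 Å; their median, the estimate, is 2.16 Å, and the calculation gives 2.14 Å, 0.02 Å from it; for N2-C4 eight of ten of the card's reactions have 2.12 Å to 2.22 Å; their median, the estimate, is 2.19 Å, and the calculation gives 2.19 Å, 0.00 Å from it. The estimate has the two forming bonds equally long to within 0.03 Å; in the calculation N2-C4 is the longer. As judged by how far its bonds have changed, the saddle point is early.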